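Which bonds have to be made and broken here, named by their labels? The reaction as drawn is `O=[N+]([O-])c1cccc(-c2ccc(-[c:1]3[o:5][c:6](=O)[s:2][n:9]3)cc2)c1>>O=[C:6]=[O:5].O=[N+]([O-])c1cccc(-c2ccc([C:1]#[N+:9][S-:2])cc2)c1`. As drawn, from left to right, this step is a loss of carbon dioxide from a 1,3,4-oxathiazol-2-one to a nitrile sulfide. Two bonds break, C1-O5 and S2-C6, and both lie in one ring. That ring has five members, read round as C1, O5, C6, S2 and N9. C1 is the ring carbon that carries the aryl substituent, and it is bonded to O5 and N9. C6 is the carbonyl carbon: it holds an exocyclic oxygen and stands between O5 and S2. S2 is bonded to C6 and N9, and the nitrogen-sulfur bond is drawn in both the reactant and the product. The substituent on C1 is a benzene ring, and the position para to C1 on that ring carries a second benzene ring. This second ring holds a nitro group meta to the bond between the two rings. Both benzene rings and the nitro group are drawn unchanged on each side of the arrow. O5, S2 and N9 bear nothing beyond their ring neighbours. Breaking C1-O5 and S2-C6 opens the ring in two places and gives two molecules. C6 departs with O5 and the carbonyl oxygen as carbon dioxide, in which C6-O5 is drawn as a double bond. In the other product, C1, N9 and S2 form an open chain: C1-N9 is drawn as a triple bond, N9 bears a formal positive charge, and S2 bears a formal negative charge. Gas phase, electronic energies, barriers from the reactant at its lowest located minimum; the geometries come from B3LYP-D3(BJ)/def2-SVP. Between B3LYP-D3(BJ)/def2-SVP and B3LYP-D3(BJ)/def2-TZVP this step's barrier moves by -0.5 kcal/mol: from 34.2 kcal/mol to 33.7 kcal/mol. Of its class 97 steps are computed alike: for them that move has a median of -0.6 kcal/mol, and eight of ten lie between -0.8 kcal/mol and -0.3 kcal/mol: this step lies inside that span. The barrier at B3LYP-D3(BJ)/def2-SVP with the class's median added came within 0.3 kcal/mol of the barrier at B3LYP-D3(BJ)/def2-TZVP in eight of ten or more of these steps: allow for as much on a next step of the class. Held against this step: the sum, 33.6 kcal/mol, lies 0.1 kcal/mol from the barrier at B3LYP-D3(BJ)/def2-TZVP, 33.7 kcal/mol: inside the allowance. On the same geometries the more reliable ωB97M-V/def2-TZVP gives this step a barrier of 42.1 kcal/mol.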